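`c1ccc([C:7]#[N+:5][CH2-:6])cc1.CS[C:9]#[CH:3]`

One position varies in this series: the group on C7, where phenyl, 4-fluorophenyl, tert-butyl and ethyl are tried in turn. The phenyl member is drawn as `c1ccc([C:7]#[N+:5][CH2-:6])cc1.CS[C:9]#[CH:3]>>CS[C:9]1=[CH:3][C:7](c2ccccc2)=[N:5][CH2:6]1`. The partners of the same shape in the other three members are `[CH2-][N+]#Cc1ccc(F)cc1`, `[CH2-][N+]#CC(C)(C)C` and `[CH2-][N+]#CCC`, and each meets the same alkyne, `C#CSC`.

In every member two bonds form, C7-C3 and C6-C9. C7 is the carbon triply bonded to N5, and C6 is the methylene end on the other side of N5, drawn with a formal negative charge against the formal positive charge on N5. On the alkyne, C3 is the terminal carbon bearing hydrogen and C9 the carbon bearing sulfur. The product holds a five-membered ring of C7, N5, C6, C9 and C3, in which C3-C9 is drawn as a double bond where the alkyne has a triple bond, and C7-N5 likewise drops from a triple to a double bond.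

What differs stands directly on a reacting atom: the varied group is bonded to C7, one end of the new bond C7-C3. C6, C3 and C9 carry the same substituents in all four members. As drawn, the members fall into two pairs. The phenyl and 4-fluorophenyl members join C7 through a carbon of a benzene ring, and the fluorine stands on the ring carbon opposite that attachment. The tert-butyl and ethyl members join C7 through a saturated carbon, the tert-butyl member carrying three methyl groups on that carbon and the ethyl member one.

Three questions stand open. How high is the barrier in each member? Does the change from a benzene ring to a saturated group on C7 move it, and does fluorine on the ring? Which other quantity changes from member to member along with it?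

Unless the sentence names something else, read every energy as electronic energy at ωB97M-V/def2-TZVP on geometries from B3LYP-D3(BJ)/def2-SVP in the gas phase and every barrier as measured from the separated molecules.

The two members with a benzene ring come first: in the calculation, the barrier in electronic energy above the separated molecules at ωB97M-V/def2-TZVP//B3LYP-D3(BJ)/def2-SVP in the gas phase for the phenyl member, 5.3 kcal/mol, and that for the 4-fluorophenyl member, 5.5 kcal/mol, are about the same. Crossing to the saturated groups, the barrier in electronic energy above the separated molecules at ωB97M-V/def2-TZVP//B3LYP-D3(BJ)/def2-SVP in the gas phase for the tert-butyl member, 4.4 kcal/mol, is lower than that for the 4-fluorophenyl member, 5.5 kcal/mol. Within the second pair, the barrier in electronic energy above the separated molecules at ωB97M-V/def2-TZVP//B3LYP-D3(BJ)/def2-SVP in the gas phase for the tert-butyl member, 4.4 kcal/mol, and that for the ethyl member, 4.6 kcal/mol, are about the same. Over all four members the calculation finds a range of 1.1 kcal/mol between the lowest and the highest value of the barrier in electronic energy above the separated molecules at ωB97M-V/def2-TZVP//B3LYP-D3(BJ)/def2-SVP in the gas phase in the series.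

Now the reaction energies. In rising order of the reaction energy in electronic energy between the separate, relaxed molecules of the two sides at ωB97M-V/def2-TZVP//B3LYP-D3(BJ)/def2-SVP in the gas phase: the ethyl member, -100.1 kcal/mol, and the tert-butyl member, -100.0 kcal/mol, and the phenyl member, -99.6 kcal/mol, and the 4-fluorophenyl member, -99.5 kcal/mol, about the same.

Does anything change at the saddle point itself? By bond order is meant the Wiberg bond order in the IAO basis, by charge the IAO charge, at B3LYP-D3(BJ)/def2-SVP. The transition state is early in all four members. The two new bonds can be read by their lengths. The optimised structures have C7-C3 at 2.37 Å and C6-C9 at 2.69 Å at the transition state of the phenyl member, and C7-C3 at 2.39 Å and C6-C9 at 2.65 Å at the transition state of the 4-fluorophenyl member. The members with a saturated group have C7-C3 at 2.39 Å and C6-C9 at 2.68 Å at the transition state of the tert-butyl member, and C7-C3 at 2.39 Å and C6-C9 at 2.68 Å at the transition state of the ethyl member.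

The remaining question concerns the atom that carries the varied group. With a benzene ring on C7 the computed structures carry a charge of 0.05 e on C7 at the transition state of the phenyl member and a charge of 0.03 e on C7 at the transition state of the 4-fluorophenyl member. With a saturated group on C7 the calculation has a charge of 0.05 e on C7 at the transition state of the tert-butyl member and a charge of 0.05 e on C7 at the transition state of the ethyl member.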